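`COC(=O)C[N+:8](=[CH2:2])[O-:7].C/[CH:1]=[CH:5]/C`

Five atoms make up the ring in which the bonds change: C2, N8 and O7 from one molecule, C1 and C5 from the other. The reaction as drawn is `COC(=O)C[N+:8](=[CH2:2])[O-:7].C/[CH:1]=[CH:5]/C>>COC(=O)C[N:8]1[CH2:2][C@H:1](C)[C@@H:5](C)[O:7]1`. As drawn, from left to right, this step is a 1,3-dipolar cycloaddition of a nitrone to an alkene.

Read the left side atom by atom. N8 bears a formal positive charge. It is joined by a double bond to the methylene carbon C2, by a single bond to O7, which bears a formal negative charge, and by a single bond to a methylene group that leads on to the methyl ester. In the second molecule, C1 and C5 share a double bond, and each of them carries one methyl group.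

The right side holds a saturated five-membered ring, with the ester side chain on its nitrogen. Two bonds form, C2-C1 and O7-C5. C2-N8 drops to a single bond, and so does C1-C5.

The path can then be followed through the two new bonds, C2-C1 and O7-C5. Energies are given in electronic energy at B3LYP-D3(BJ)/def2-SVP in the gas phase and a barrier is counted from the complex of the two partners, unless something else is named. By bond order is meant the Wiberg bond order in the IAO basis, by charge the IAO charge.

How far apart do C2 and C1, and O7 and C5, stand on the way up? The point at 26% of the stretch of the path in which the bonds change has an electronic energy at B3LYP-D3(BJ)/def2-SVP in the gas phase of 14.7 kcal/mol above the complex of the two partners, with 2.42 Å for C2-C1 (bond order 0.17), 2.35 Å for O7-C5 (0.15).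

Where does the transition state lie? 44% of the stretch of the path in which the bonds change lies before the transition state.

How high is that transition state? The calculation gives a barrier of 17.9 kcal/mol in electronic energy above the complex of the two partners at B3LYP-D3(BJ)/def2-SVP in the gas phase. Beside it stands a barrier of 21.0 kcal/mol in electronic energy above the complex of the two partners at ωB97M-V/def2-TZVP//B3LYP-D3(BJ)/def2-SVP in the gas phase.

How far along in bond order does the transition state stand? At the transition state the two forming bonds stand, on average, at 36% of their change in bond order; under 40% counts as early and over 60% as late, so it is early; the per cent of the stretch measures something else, the place on the way. For the shape of the energy profile, the path has a single stage.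

The atoms to look at then are again C2 with C1 and O7 with C5, now on the far side of the transition state. The point at 76% of the stretch of the path in which the bonds change has an electronic energy at B3LYP-D3(BJ)/def2-SVP in the gas phase of 1.8 kcal/mol above the complex of the two partners, with 1.76 Å for C2-C1 (bond order 0.84), 1.86 Å for O7-C5 (0.68). At 76% of that stretch the path is not yet at its end: the energy there lies 27.8 kcal/mol above the minimum at the product end of the path. The step as a whole shows a reaction energy that comes to -26.0 kcal/mol in electronic energy between the minima at the two ends of the path at B3LYP-D3(BJ)/def2-SVP in the gas phase.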